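We begin with the groups around the reacting atoms: `CC(C)(C)[C:4](/[CH:5]=[CH:6]\[O:9][SiH:3](C)C)=[O:8]>>CC(C)(C)/[C:4](=[CH:5]/[CH:6]=[O:9])[O:8][SiH:3](C)C`. On the left, Si3 carries two methyl groups and a hydrogen and is bonded to O9, and O9 is bonded to C6. C6 and C5 each carry one hydrogen. C4 carries the tert-butyl group and is double-bonded to O8. On the right, the same silicon group is bonded to O8, and O9 is double-bonded to C6. Reading across the arrow, O8-Si3 forms and O9-Si3 breaks. In the same step, C4-C5 rises to a double bond and C6-O9 rises to a double bond, while O8-C4 drops to a single bond and C5-C6 drops to a single bond. The step drawn here, read from left to right, is a 1,5-shift of a silyl group between the two oxygens of a silyl enol ether of a 1,3-dicarbonyl compound.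

The saddle point and the minima on both sides were optimised at B3LYP-D3(BJ)/def2-SVP, and each other level we use here is a single point on those geometries. So let us ask how high this saddle point stands above the reactant, and how far that number differs from level to level.

The level is B3LYP-D3(BJ)/def2-SVP in the gas phase and the energies are given in electronic energy, unless something else is named; a barrier is counted from the reactant at its lowest located minimum. For this step the calculation gives an 8.7 kcal/mol barrier in electronic energy above the reactant at its lowest located minimum at B3LYP-D3(BJ)/def2-SVP in the gas phase. Now the other levels, one name at a time. We write up a 9.0 kcal/mol barrier in electronic energy above the reactant at its lowest located minimum at B3LYP/def2-SVP//B3LYP-D3(BJ)/def2-SVP in the gas phase. Beside it goes a 7.5 kcal/mol barrier in electronic energy above the reactant at its lowest located minimum at PBE0-D3(BJ)/def2-TZVP//B3LYP-D3(BJ)/def2-SVP in the gas phase. The board then carries a 9.0 kcal/mol barrier in electronic energy above the reactant at its lowest located minimum at ωB97X-D/def2-SVP//B3LYP-D3(BJ)/def2-SVP in the gas phase.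

What separates the two sides of the arrow? We start with a reaction energy of 0.4 kcal/mol in electronic energy between the separate, relaxed molecules of the two sides at B3LYP-D3(BJ)/def2-SVP in the gas phase. Under it we put a reaction energy of 1.7 kcal/mol in electronic energy between the separate, relaxed molecules of the two sides at B3LYP/def2-SVP//B3LYP-D3(BJ)/def2-SVP in the gas phase. Then comes a reaction energy of 0.1 kcal/mol in electronic energy between the separate, relaxed molecules of the two sides at PBE0-D3(BJ)/def2-TZVP//B3LYP-D3(BJ)/def2-SVP in the gas phase. The column closes with a reaction energy of 0.5 kcal/mol in electronic energy between the separate, relaxed molecules of the two sides at ωB97X-D/def2-SVP//B3LYP-D3(BJ)/def2-SVP in the gas phase.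

Now we go back to the barriers and take each level against the level of the geometry, in the same order of names. We start from the top of the list: set against B3LYP-D3(BJ)/def2-SVP, B3LYP/def2-SVP//B3LYP-D3(BJ)/def2-SVP moves the barrier, counted from the reactant at its lowest located minimum, by 0.3 kcal/mol, which counts as about the same, both in electronic energy in the gas phase. Turning to the next name, set against B3LYP-D3(BJ)/def2-SVP, PBE0-D3(BJ)/def2-TZVP//B3LYP-D3(BJ)/def2-SVP lowers the barrier, counted from the reactant at its lowest located minimum, by 1.2 kcal/mol, both in electronic energy in the gas phase. And for the remaining name on the board, set against B3LYP-D3(BJ)/def2-SVP, ωB97X-D/def2-SVP//B3LYP-D3(BJ)/def2-SVP moves the barrier, counted from the reactant at its lowest located minimum, by 0.3 kcal/mol, which counts as about the same, both in electronic energy in the gas phase.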